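`CC(=O)OC[C:5](=[CH2:3])[CH2:2][B-:9](F)(F)[N+:7](C)=[CH2:4]`

Take the bonds that have to be made and broken, C3-C4 and C2-B9, and find them in this reaction: `CC(=O)OC[C:5](=[CH2:3])[CH2:2][B-:9](F)(F)[N+:7](C)=[CH2:4]>>CC(=O)OC[C:5]([CH2:3][CH2:4][N:7](C)[B:9](F)F)=[CH2:2]`. The step drawn here, read from left to right, is a transfer of the allyl group from boron to the imine carbon within the adduct of an allylborane with an imine, over a ring of six, giving an aminoborane. What is the starting molecule? It is one molecule, neutral overall, in which B9 carries a formal negative charge and two fluorines, and N7 carries a formal positive charge and a methyl group. B9 and N7 are bonded to each other. N7 is double-bonded to C4, a methylene end. What else hangs on boron? The methylene C2, which is bonded to C5. C5 is double-bonded to the methylene end C3, and it also bears a methylene linked through oxygen to the acetate ester group. Now the changes. C3-C4 forms and C2-B9 breaks. C3-C5 drops to a single bond, C5-C2 rises to a double bond, and N7-C4 drops to a single bond. What is new in the product? C3 and C4 are linked methylenes in a chain from C5 to N7, C2 is now a methylene end, and the formal charges on B9 and N7 are gone. Barriers from the reactant at its lowest located minimum, in electronic energy, in the gas phase, on geometries optimised at B3LYP-D3(BJ)/def2-SVP. From M06-2X/def2-TZVP to ωB97M-V/def2-TZVP this step's barrier goes from 8.9 kcal/mol to 9.4 kcal/mol: by +0.5 kcal/mol. The 192 steps of its class computed alike show +0.9 kcal/mol in the median for that change, eight of ten between +0.5 kcal/mol and +1.2 kcal/mol: this step lies at the lower edge of that span. The ωB97M-V/def2-TZVP barrier of a next step computed alike is estimated from its M06-2X/def2-TZVP barrier by adding the class's median, and 0.4 kcal/mol is the allowance: in the class itself that held for eight of ten or more of the steps. Taken as it is, this step's barrier at M06-2X/def2-TZVP misses the one at ωB97M-V/def2-TZVP by 0.5 kcal/mol; once the median is added the distance is 0.4 kcal/mol (the sum: 9.8 kcal/mol): within the allowance. This step belongs to the 192 steps counted.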